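Given `CC(=O)c1ccc([C@@H:9]2[CH:8]=[CH:6][CH2:1][S@@:4](=O)[O:7]2)cc1>>CC(=O)c1ccc(/[CH:9]=[CH:8]\[CH:6]=[CH2:1])cc1.O=[S:4]=[O:7]`, how far along its path does the saddle point of this step lie, and where does that stand among steps of its kind?

Let us start with the bonds that have to be broken and made. Two bonds break, C1-S4 and C9-O7, and no bond forms between atoms that were unconnected. Of the bonds that stay, C1-C6 rises to a double bond, C8-C9 rises to a double bond and O7-S4 rises to a double bond, while C6-C8 drops to a single bond.

As drawn, from left to right, this step is a retro-hetero-Diels-Alder loss of sulfur dioxide from a sultine to a diene.

Now look at the reactant atom by atom, with the labels in place: `CC(=O)c1ccc([C@@H:9]2[CH:8]=[CH:6][CH2:1][S@@:4](=O)[O:7]2)cc1`. Its ring holds six atoms, read round as C9, C8, C6, C1, S4, O7 and back to C9. The one double bond in that ring joins C8 and C6. The oxygen O7 links C9 to S4, and S4 is bonded to C1, so the ring contains one carbon-oxygen bond and one carbon-sulfur bond, and these are the two that break. S4 also carries a second oxygen outside the ring, doubly bonded to it, and this oxygen stays on sulfur throughout. C1 is a methylene carbon with two hydrogens and no other substituent. C6 and C8 each carry one hydrogen. C9 carries one hydrogen and a benzene ring with an acetyl group at its para position. That aryl group is the one substituent on the four-carbon chain, and neither the benzene ring nor the acetyl group appears among the bonds that change. C9 and S4 are both stereocentres as drawn.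

On the product side, the four carbons form the chain of the diene `CC(=O)c1ccc(/[CH:9]=[CH:8]\[CH:6]=[CH2:1])cc1`, with a methylene end at C1 and the aryl group at C9. Across C8-C9, the aryl group and C6 stand cis as drawn. S4 leaves with O7 and its other oxygen as sulfur dioxide, `O=[S:4]=[O:7]`. The transition state is endo, and its reacting atoms form a ring of six atoms: C1, C6, C8, C9, O7 and S4.

How far a bond has come means the share that it has made of its change in Wiberg bond order between the path's two ends; energies are electronic, at B3LYP-D3(BJ)/def2-SVP, in the gas phase, counted from the minimum at the reactant end of the path. The step has a barrier of 20.2 kcal/mol and a reaction energy of +7.8 kcal/mol. At the saddle point C1-S4 measures 2.22 Å (bond order 0.44) and C9-O7 measures 2.01 Å (bond order 0.36). The 63 steps of its class, computed alike, have a median of 56% for how far the two breaking bonds have come at the saddle point, and eight of ten lie between 52% and 57%; here it is 56% on the mean: this step lies at that median. Cut in two at their median reaction energy, +7.4 kcal/mol, these steps part so: the less uphill half has its saddle points at a median of 54%, the other half at 56%: in this class the bonds have come less far at the saddle points of the less uphill steps; this step is of the more uphill half. Three classes computed alike, in the order of their median reaction energies, each with that median and with the median of how far the bonds have come at its saddle points: 357 steps of the kind a 1,3-dipolar cycloaddition of a nitrile sulfide to an alkyne: -75.0 kcal/mol, 18%; 371 steps of the kind a [2+2] cycloaddition of a ketene with a carbonyl compound to a beta-lactone: -30.4 kcal/mol, 34%; this step's own class, 63 steps: +7.4 kcal/mol, 56%. In this step's class the bonds have come within 4 points of the class's median in eight of ten or more of the steps: so much to allow for on a next step of the class; less far the less uphill that next step is.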